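A blind forecast of this step starts from the structures, the bonds that change, the level and the medium; no number of the calculation is in sight. The reaction as drawn is `CC[C:5](C(=O)OC)=[N+:1]=[N-:3].CS[C:9]#[CH:8]>>CC[C@:5]1(C(=O)OC)[N:1]=[N:3][C:9](SC)=[CH:8]1`. The step drawn here, read from left to right, is a 1,3-dipolar cycloaddition of a diazo compound to an alkyne. Partner A is `CC[C:5](=[N+:1]=[N-:3])C(=O)OC`, which bears N1, N3 and C5, and partner B is `[CH:8]#[C:9]SC`, which bears C8 and C9. C5 carries an ethyl group and a methyl ester group and is joined to N1, which in turn is joined to the terminal N3. C9 carries the methylthio group, and C8 carries a hydrogen atom. The bonds C5-C8 and N3-C9 form, and a five-membered ring closes through C5, N1, N3, C9 and C8.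

The forecaster pictured the diazo compound as a dipole with C5 as its nucleophilic end and N3 as its electrophilic end. It reasoned that the methylthio group would push electron density onto C8. The forecaster thought the ester group on C5 would lower the frontier orbitals of the dipole. It argued that the carbon-carbon contact C5-C8 would carry the main orbital overlap. The contact N3-C9 was expected to develop more slowly and to stay the longer of the two. Both distances were expected to remain long compared with the final bonds. The forecaster judged the transition state to be central. For the barrier, it reasoned that the alkyne would be only modestly activated. It also reasoned that the diazo carbon would have to become quaternary and that translational entropy would be lost when two molecules combine. The forecaster inferred its free-energy barrier from these points.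

The saddle point of the step has a single imaginary frequency of 447i cm-1. The optimised structure shows C5-C8 measuring 2.17 Å at the transition state. The forecast of 2.25 Å for C5-C8 is 0.08 Å longer than the calculated value and counts as a hit. It also shows N3-C9 measuring 2.35 Å. The forecast of 2.60 Å for N3-C9 is 0.25 Å longer than the calculated value. The closed ring has C5-C8 measuring 1.50 Å at the product end of the path and N3-C9 measuring 1.44 Å. Along the path the bonds change in one stage.

How far have the bonds come at the saddle point? By bond order is meant the Wiberg bond order in the IAO basis, by charge the IAO charge, at B3LYP-D3(BJ)/def2-SVP. The new bonds appear as C5-C8 with a bond order of 0.33 at the transition state and N3-C9 with a bond order of 0.24. Inside the partners the calculation has C5-N1 with a bond order of 1.23, C8-C9 with a bond order of 2.43 and N1-N3 with a bond order of 2.32. On average the two forming bonds stand at 28% of their change in bond order. The blind forecast that the transition state would be central does not hold: the transition state is early.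

Now the energies. The level is ωB97M-V/def2-TZVP//B3LYP-D3(BJ)/def2-SVP in the gas phase, the energies are given in free energy (low modes after Grimme, 1 M) and a barrier is counted from the separated molecules, unless something else is named. Between the two sides of the reaction stands a reaction energy that comes to -32.4 kcal/mol between the separate, relaxed molecules of the two sides, in free energy (low modes after Grimme, 1 M) at ωB97M-V/def2-TZVP//B3LYP-D3(BJ)/def2-SVP in the gas phase. On the way there the partners must first change shape, and the electronic distortion energy of partner B at B3LYP-D3(BJ)/def2-SVP in the gas phase, 9.2 kcal/mol, is smaller than that of partner A, 18.5 kcal/mol. The two distorted partners then meet with an electronic interaction energy of -17.1 kcal/mol between the two distorted partners at the transition state at B3LYP-D3(BJ)/def2-SVP in the gas phase. The electronic profile of the step has a barrier of 10.7 kcal/mol above the separated molecules, in electronic energy at B3LYP-D3(BJ)/def2-SVP in the gas phase. In free energy the calculation arrives at a barrier of 26.2 kcal/mol above the separated molecules, in free energy (low modes after Grimme, 1 M) at ωB97M-V/def2-TZVP//B3LYP-D3(BJ)/def2-SVP in the gas phase. The blind forecast of 25.0 kcal/mol for the barrier in free energy (low modes after Grimme, 1 M) above the separated molecules at ωB97M-V/def2-TZVP//B3LYP-D3(BJ)/def2-SVP in the gas phase lies 1.2 kcal/mol under the calculated value and counts as a hit.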